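In `C[C:9](=[O:6])[CH:2]=[C:8]=[O:3].FC(F)(F)[C:1]#[CH:10]>>C[c:9]1[o:6][c:1](C(F)(F)F)[cH:10][c:8](=[O:3])[cH:2]1` you have two bonds to make, O6-C1 and C8-C10, and no atom leaves either molecule. The product `C[c:9]1[cH:2][c:8](=[O:3])[cH:10][c:1](C(F)(F)F)[o:6]1` holds a six-membered ring. Read the labels with care. O6 is the carbonyl oxygen on C9 in `C[C:9](=[O:6])[CH:2]=[C:8]=[O:3]`, and C8 is the carbon double-bonded to O3 and C2. In `FC(F)(F)[C:1]#[CH:10]`, C1 carries the trifluoromethyl group and C10 is the other end of the triple bond.

Now the one change. In the second reaction the methyl group on C9 gives way to chlorine, as you see in `Cl[C:9]([CH:2]=[C:8]=[O:3])=[O:6]`, and the other molecule stays as it was. Where does that group sit? C9 keeps its three neighbours as drawn, and one of them is O6, an end of a forming bond. The group therefore stands next to a reacting atom, while C8 sits two bonds from C9, through C2. What does the swap do to the barrier? Does it touch the bond at O6 alone, or C8-C10 as well?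

What follows is electronic energy at ωB97M-V/def2-TZVP on geometries from B3LYP-D3(BJ)/def2-SVP in the gas phase wherever nothing else is named, with each barrier counted from the separated molecules. In the calculation, going from the methyl member to the chloro member raises the barrier in electronic energy above the separated molecules at ωB97M-V/def2-TZVP//B3LYP-D3(BJ)/def2-SVP in the gas phase by 3.7 kcal/mol, from 22.7 kcal/mol to 26.4 kcal/mol.

Now look inside each transition state. The bond orders are of Wiberg's kind, in the IAO basis, at B3LYP-D3(BJ)/def2-SVP. Where do the two structures stand on their paths? The transition state is early in both members.

Start with O6-C1, the bond at the atom beside the change. How far has it come in each member, and how far have the two new bonds come on average? Computed side by side, the two members are about the same in the mean share of their change in bond order that the two forming bonds have made and the share of its change in bond order that O6-C1 has made, all at the transition state.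

Then comes C8-C10, at the other end of the chain. How far has this one come? Set the members next to each other, and the share of its change in bond order that C8-C10 has made at the transition state of the chloro member, 31%, is larger than that at the transition state of the methyl member, 24%.

How evenly do the two forming bonds change? You look at the synchronicity, and the synchronicity at the transition state of the methyl member, 0.91, is larger than that at the transition state of the chloro member, 0.75.

Where does each path end? With `Cc1cc(=O)cc(C(F)(F)F)o1` and `O=c1cc(Cl)oc(C(F)(F)F)c1` as the products, the reaction energy in electronic energy between the separate, relaxed molecules of the two sides at ωB97M-V/def2-TZVP//B3LYP-D3(BJ)/def2-SVP in the gas phase for the chloro member, -48.4 kcal/mol, is higher than that for the methyl member, -60.3 kcal/mol.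

Finally, take the barrier once more, and judge for yourself how far the effect hangs on the method: the barrier in electronic energy above the separated molecules at B3LYP-D3(BJ)/def2-SVP in the gas phase for the methyl member, 14.7 kcal/mol, is lower than that for the chloro member, 18.9 kcal/mol.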